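`CO[C-:2]([CH:5]=[CH2:8])[N+:3]#[C:1]C>>CO[C:2]1=[CH:5][CH2:8][C:1](C)=[N:3]1`

`C[C:1]#[N+:3][C-:2](c1ccccc1Cl)[CH:5]=[CH2:8]>>C[C:1]1=[N:3][C:2](c2ccccc2Cl)=[CH:5][CH2:8]1`

Each of the two reactions drawn here, read from left to right, is a 1,5-electrocyclisation of a C-vinyl nitrile ylide.

The single change between the two structures is the group on C2: the methoxy member has a methoxy group there, bound through its oxygen, and the 2-chlorophenyl member has a phenyl ring bound through one ring carbon, with a chlorine on the adjacent ring carbon. Everything else is common to the two reactants. Each holds a chain of five reacting atoms: C1, N3, C2, C5 and C8. C1 bears a methyl group and is triple-bonded to N3, which carries the formal positive charge; C2 carries the formal negative charge; C5 and C8 make up the vinyl group, with C8 as its methylene end. In both reactions one bond forms, C1-C8, joining the two ends of the chain, and no bond breaks. C5-C8 drops to a single bond and C2-C5 rises to a double bond. The changed group sits on neither end of the new bond: C2 is the middle atom of the chain, two bonds from C1 and two bonds from C8, and it is one end of C2-C5. Each product is a five-membered ring of C1, N3, C2, C5 and C8 with no formal charge, a double bond from C1 to N3, a methylene at C8 and the methyl group on C1.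

Both members' barriers are counted from the reactant at its lowest located minimum; a gap is called only where it is larger than 1.0 kcal/mol; the level and the medium stay the same throughout: B3LYP-D3(BJ)/def2-SVP, in the gas phase; one set of geometries, from B3LYP-D3(BJ)/def2-SVP, serves both kinds of energy, and the harmonic frequencies come from there too; a zero-point-corrected energy holds the electronic energy and the zero-point energy of the harmonic vibrations.

In electronic energy the calculation gives 10.1 kcal/mol for the methoxy member and 12.9 kcal/mol for the 2-chlorophenyl member, a gap of 2.8 kcal/mol with the methoxy member as the lower.

The barriers in the zero-point-corrected energy are 9.8 kcal/mol for the methoxy member and 12.4 kcal/mol for the 2-chlorophenyl member; the gap is 2.6 kcal/mol, and the lower barrier is the methoxy member's.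

The change from electronic energy to the zero-point-corrected energy moves the methoxy member's barrier by -0.3 kcal/mol and the 2-chlorophenyl member's by -0.5 kcal/mol: the gap (the 2-chlorophenyl member's barrier less the methoxy member's) goes from +2.8 kcal/mol to +2.6 kcal/mol and so moves by 0.2 kcal/mol.

For the 112 pairs counted in this class, which 98 reactions make up, a gap moves by 0.1 kcal/mol in the median where a barrier moves by 0.4 kcal/mol (sizes alone), and by 0.3 kcal/mol or less in eight pairs of ten; of the 57 pairs whose gap is called in electronic energy, the order is kept in the zero-point-corrected energy by 54, turned round by none and too close to call for 3; the count holds this pair too.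

With a further pair of the class in view, what the gap is in electronic energy serves as the estimate in the zero-point-corrected energy, and 0.3 kcal/mol is what eight of ten keep within; the barriers themselves move at least twice as far: 0.4 kcal/mol in the median against 0.1 kcal/mol; none of these numbers says how accurate the harmonic treatment is.

Worked on this pair: a move of 0.2 kcal/mol, within the 0.3 kcal/mol that eight of ten keep; and the order stands: the lower barrier is the methoxy member's in electronic energy and in the zero-point-corrected energy.

How often such an estimate holds was counted on some computed cases of the class; for further cases it may hold less often.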